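I look at the whole step first: `CC(=O)O[C@H]1/C(C)=C\[C@@]2(C)C(=CC(=O)C[C@@H]2C)CC[C:4]1=[O:5].[IrH+:7]<-1<-2<-3<-45(<-[c]6([c]1([c]4([c]2(C)[c-]63C)C)C)C)<-[NH2:6]CC[N:3]5S(=O)(=O)C>>CC(=O)O[C@H]1/C(C)=C\[C@@]2(C)C(=CC(=O)C[C@@H]2C)CC[C@H:4]1[OH:5].[Ir+:7]<-1<-2<-3<-45([NH:6]CC[N:3]5S(=O)(C)=O)<-[c-]5([c]1([c]4([c]3(C)[c]52C)C)C)C`. I start at the acetate end. From the acetate I walk along an eight-membered ring, fused to a six-membered ring with its own ketone, and reach the ketone C4-O5 on the eight-membered ring. Then I cross to the other partner. There H7 sits on Ir7, and H6 sits on N6, which is linked through a pair of carbons to N3, and N3 also carries a sulfonyl group. That walk ends at the metal.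

What happens here is the reduction of a carbonyl group by an iridium hydride and the amine bound beside it. By the drawing, C4-H7 and O5-H6 form while Ir7-H7 and N6-H6 break. The neural network potential OrbMol v2 supplied coordinates and energies. I read the notation next. Arrows mark ligand atoms that lend electrons to the metal, and neighbouring carbons with arrows are held side-on as one unit. The ligands on Ir7 at the start include pentamethylcyclopentadienyl and a mesylated ethylenediamine.

The drawing leaves me some questions. What charge does the whole complex carry? The charges drawn on the metal and on its ring cancel, and the complex is neutral. Do the partners stay apart at either end? At the start and at the end the two molecules lie together as a single complex. How far along is each hydrogen at the top of the climb? At the transition state the hydride lies nearer to carbon than to the metal but still bridges both, and the proton is on the move.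

I follow H7 first. Ir7-H7 goes from 1.59 Å in the first minimum to 1.94 Å in the transition structure. C4-H7 is 1.27 Å in the transition structure and 1.10 Å in the second minimum. Now I follow H6. N6-H6 is 1.02 Å in the first minimum and 1.11 Å at the saddle point. At the saddle point the angle N6-H6-O5 comes to 163°. In the second minimum O5-H6 is 0.99 Å. What about the new bond to H6 at the top? No length is given for O5-H6 in the transition structure, where the method is less certain. Then I check the ketone. At the transition state O5-C4 is 1.31 Å; it is 1.22 Å in the first minimum and 1.41 Å in the second minimum. Last come the metal and its nitrogens. Ir7-N6 goes from 2.15 Å in the first minimum to 2.10 Å at the saddle and to 1.99 Å in the second minimum. Ir7-N3 runs from 2.15 Å through 2.09 Å in the transition state to 2.00 Å.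

Now I turn to the energies. OrbMol v2 imitates ωB97M-V/def2-TZVPD, and a small network taught at that level on similar steps corrected its electronic energies. What do they include for the moving hydrogen? Zero-point energy is not part of the electronic energies, and a hydrogen moves in this step. Values are gas-phase electronic energy, counted from the first minimum. The path passes through a saddle point 16.7 kcal/mol above the start. The start is one located arrangement of the partners, in one conformer, which need not be the lowest. The second minimum sits 1.3 kcal/mol below the first. This is a single step of the cycle, from a complex treated as formed.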